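Read as drawn, `CC(=O)[CH:5]=[N+:7]=[N-:1].C/[CH:4]=[CH:3]/[N+](=O)[O-]>>CC(=O)[C@@H:5]1[N:7]=[N:1][C@H:3]([N+](=O)[O-])[C@H:4]1C` carries an acetyl group on C5 of the diazo compound and a nitro group on C3 of the alkene, with a methyl group on C4, the neighbour of C3. As drawn, from left to right, this step is a 1,3-dipolar cycloaddition of a diazo compound to an alkene. In `CC(=O)[CH:5]=[N+:7]=[N-:1]` the chain runs from the carbonyl carbon of the acetyl group to C5, from C5 to N7 and from N7 to N1. C5 carries one hydrogen and the acetyl group, whose carbonyl carbon is bonded directly to it, so a carbonyl group stands next to this reacting atom. N7 bears a formal positive charge and N1 a formal negative charge, and neither nitrogen carries a substituent. In `C/[CH:4]=[CH:3]/[N+](=O)[O-]` C4 and C3 are joined by a double bond. Each of these carbons carries one hydrogen, and the methyl group on C4 and the nitro group on C3 are drawn trans across that bond. The nitro nitrogen is bonded directly to C3 and bears a formal positive charge of its own, paired with a formal negative charge on one oxygen.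

The product `CC(=O)[C@@H:5]1[N:7]=[N:1][C@H:3]([N+](=O)[O-])[C@H:4]1C` comes from two new bonds. C5-C4 forms between the carbon with the acetyl group and the carbon with the methyl group. N1-C3 forms between the terminal nitrogen and the carbon with the nitro group. C5-N7 drops to a single bond, and C4-C3 drops to a single bond. N7-N1 is drawn as a double bond on both sides of the arrow. The formal charges on N7 and N1 are gone in the product, whereas those of the nitro group remain. The product is a five-membered ring of C5, N7, N1, C3 and C4. In that ring C5, with the acetyl group, stands next to N7; C3, with the nitro group, stands next to N1; and C4, with the methyl group, lies between C3 and C5. Each of these three carbons keeps its hydrogen and its substituent, and all three are stereocentres as drawn. At the saddle point the reacting atoms form a ring of five atoms, and the carbonyl of the acetyl group is s-trans to the reacting C5-N7 double bond.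

How far a bond has come means the share that it has made of its change in Wiberg bond order between the path's two ends; energies are electronic, at B3LYP-D3(BJ)/def2-SVP, in the gas phase, counted from the complex of the two partners. The barrier comes to 19.6 kcal/mol, the reaction energy to -13.0 kcal/mol. The saddle point has C5-C4 at 2.09 Å (bond order 0.44) and N1-C3 at 2.31 Å (bond order 0.27). There the two forming bonds have come 37% of their way on the mean; in its class, 657 steps computed alike, the median is 34% and eight of ten lie between 27% and 39%: this step lies inside that span. Cut in two at their median reaction energy, -23.3 kcal/mol, these steps part so: the more downhill half has its saddle points at a median of 32%, the other half at 37%: in this class the bonds have come less far at the saddle points of the more downhill steps; this step is of the less downhill half. Three classes computed alike, in the order of their median reaction energies, each with that median and with the median of how far the bonds have come at its saddle points: a 1,3-dipolar cycloaddition of a nitrile imine to an alkene, 273 steps: -56.0 kcal/mol, 23%; this step's class, 657 steps: -23.3 kcal/mol, 34%; a 1,5-electrocyclisation of a vinyldiazo compound to a 3H-pyrazole, 58 steps: -2.4 kcal/mol, 41%. In this step's class the bonds have come within 7 points of the class's median in eight of ten or more of the steps: so much to allow for on a next step of the class; less far the more downhill that next step is. For steps of this kind the more reliable ωB97M-V/def2-TZVP puts the reaction energy about 8 kcal/mol lower than B3LYP-D3(BJ)/def2-SVP does, which would make it about -21 kcal/mol for this step. At ωB97M-V/def2-TZVP the median reaction energy for this step's class would be about -31 kcal/mol in place of -23.3 kcal/mol. At ωB97M-V/def2-TZVP the median reaction energy for the 1,5-electrocyclisation of a vinyldiazo compound to a 3H-pyrazole would be about -9 kcal/mol in place of -2.4 kcal/mol.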